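`C[Si](C)(C)C[C:5](=O)[O:6]/[CH:9]=[N:4]/C`

The bonds that have to be made and broken are N4-C5 and O6-C5, in the reaction `C[Si](C)(C)C[C:5](=O)[O:6]/[CH:9]=[N:4]/C>>C[Si](C)(C)C[C:5](=O)[N:4](C)[CH:9]=[O:6]`. As drawn, from left to right, this step is a Mumm rearrangement. The starting molecule is a single open chain. Its acyl carbon C5 carries a doubly bonded oxygen, a methylene group that ends in a trimethylsilyl group, and O6. O6 links C5 to C9, a carbon that bears one hydrogen and is joined by a double bond to N4. N4 carries a methyl group. C5 and N4 stand at the two ends of the chain of atoms through O6 and C9, and the new bond joins them within the one molecule. In the step, N4-C5 forms and O6-C5 breaks. C9-O6 rises to a double bond, and C9-N4 drops to a single bond. In the product, N4 bears the acyl group through C5 and also C9, which with its hydrogen and O6 is now a formyl group; the product is an imide, with two carbonyl groups on N4. One level throughout, B3LYP-D3(BJ)/def2-SVP, gas phase, geometries and harmonic frequencies included; in this class one molecule passes through the saddle point; each barrier is taken from the reactant at its lowest located minimum. The zero-point energy is the vibrational energy left at absolute zero; the saddle point's share less the starting point's is added to the electronic barrier. -1.0 kcal/mol: that is the correction of this step, whose barrier is 21.5 kcal/mol in electronic energy and 20.5 kcal/mol with zero-point energy. Among 155 steps of this class the correction runs from -1.1 kcal/mol to -0.6 kcal/mol in four cases of five, with -0.8 kcal/mol as its median; the step told here lies inside that range. With 0.8 kcal/mol taken off, the electronic barrier met the barrier with zero-point energy within 0.3 kcal/mol in at least four of five counted steps; the same serves for a further step of the class. 21.5 kcal/mol less 0.8 kcal/mol leaves 20.7 kcal/mol; computed: 20.5 kcal/mol; the gap, 0.2 kcal/mol, lies inside the margin.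

How often such an estimate holds was counted on some computed cases of the class; for further cases it may hold less often.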